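In `C/[N:1]=[C:2](\C)[O:6][c:7]1ccccc1-c1ccco1>>C[N:1]([C:2](C)=[O:6])[c:7]1ccccc1-c1ccco1`, N1 carries a methyl group and is double-bonded to C2, which carries another methyl group and a single bond to O6. O6 links C2 to C7 of a benzene ring, and the ring carbon beside C7 bears a furan ring, joined through the furan carbon that neighbours its oxygen. On the product side, N1 carries its methyl group, C2 and the aryl ring at C7. C7-N1 forms and C7-O6 breaks. O6-C2 rises to a double bond, and C2-N1 drops to a single bond. As drawn, from left to right, this step is a Chapman rearrangement.

The forecaster pictured N1, C2, O6 and C7 as a ring in the transition state. It judged such a shift costly, since closing that ring, poor overlap of the nitrogen lone pair with the pi system and disturbance of the aryl ring at C7 should all push the barrier up. It expected no lowering from the ortho furyl group, perhaps a slight raising. The forecaster judged the step favourable, since an amide with its carbon-oxygen double bond should be more stable than the imidate.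

The first question for the calculation is the height of the barrier. Unless something else is named, an energy here is an electronic energy at ωB97M-V/def2-TZVP on geometries from B3LYP-D3(BJ)/def2-SVP in the gas phase, and a barrier is counted from the reactant at its lowest located minimum. The saddle point poses a 40.4 kcal/mol barrier in electronic energy above the reactant at its lowest located minimum at ωB97M-V/def2-TZVP//B3LYP-D3(BJ)/def2-SVP in the gas phase. The blind forecast of 40.0 kcal/mol for the barrier in electronic energy above the reactant at its lowest located minimum at ωB97M-V/def2-TZVP//B3LYP-D3(BJ)/def2-SVP in the gas phase came out 0.4 kcal/mol too low, which counts as a hit.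

That number belongs to the bare electronic energy, and the other kinds of energy come next, one at a time. With zero-point energy included, the calculation has a 38.8 kcal/mol barrier in electronic energy with zero-point energy above the reactant at its lowest located minimum at ωB97M-V/def2-TZVP//B3LYP-D3(BJ)/def2-SVP in the gas phase. The enthalpy of activation is the enthalpy difference between saddle point and reactant: the electronic energy difference corrected for zero-point and thermal vibrational energy. The enthalpy profile holds a 38.6 kcal/mol barrier in enthalpy above the reactant at its lowest located minimum at ωB97M-V/def2-TZVP//B3LYP-D3(BJ)/def2-SVP in the gas phase. The harmonic treatment of free energy yields a 39.6 kcal/mol barrier in free energy (harmonic, 1 atm) above the reactant at its lowest located minimum at ωB97M-V/def2-TZVP//B3LYP-D3(BJ)/def2-SVP in the gas phase. Treating the low modes after Grimme yields a 39.1 kcal/mol barrier in free energy (low modes after Grimme, 1 atm) above the reactant at its lowest located minimum at ωB97M-V/def2-TZVP//B3LYP-D3(BJ)/def2-SVP in the gas phase. A change of standard state brings a 39.6 kcal/mol barrier in free energy (harmonic, 1 M) above the reactant at its lowest located minimum at ωB97M-V/def2-TZVP//B3LYP-D3(BJ)/def2-SVP in the gas phase. With the low modes after Grimme, the same standard state brings a 39.1 kcal/mol barrier in free energy (low modes after Grimme, 1 M) above the reactant at its lowest located minimum at ωB97M-V/def2-TZVP//B3LYP-D3(BJ)/def2-SVP in the gas phase.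

The zero of the count is a choice as well. The minimum at the reactant end of the path is a starting point of its own, and from it the climb is a 38.7 kcal/mol barrier in electronic energy above the minimum at the reactant end of the path at ωB97M-V/def2-TZVP//B3LYP-D3(BJ)/def2-SVP in the gas phase.

What remains is where the step leads. The step has a reaction energy in electronic energy between the minima at the two ends of the path at ωB97M-V/def2-TZVP//B3LYP-D3(BJ)/def2-SVP in the gas phase that comes to -17.9 kcal/mol. It also has a reaction energy in electronic energy between the minima at the two ends of the path at B3LYP-D3(BJ)/def2-SVP in the gas phase that comes to -18.7 kcal/mol. The calculation adds a reaction energy in electronic energy between the separate, relaxed molecules of the two sides at ωB97M-V/def2-TZVP//B3LYP-D3(BJ)/def2-SVP in the gas phase that comes to -19.0 kcal/mol. The blind forecast of -17.0 kcal/mol for the reaction energy in electronic energy between the separate, relaxed molecules of the two sides at ωB97M-V/def2-TZVP//B3LYP-D3(BJ)/def2-SVP in the gas phase came out 2.0 kcal/mol too high, which counts as a hit.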